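The forecaster could see the structures, the bonds that change, the level and the medium, but it could see no number of the calculation. The step as drawn is `C#[C:9][C@@H:3](C)[NH:2][C:7](C)=O>>[H]/[N:2]=[CH:3]/C.C#[C:9][C:7](C)=O`. In the reactant `C#[C:9][C@@H:3](C)[NH:2][C:7](C)=O`, C3 carries a methyl group, a hydrogen, the ethynyl group through C9, and the amide nitrogen N2, and N2 is joined to the carbonyl carbon C7, which bears a second methyl group. Two bonds break, C3-C9 and N2-C7, and one forms, C7-C9, while C3-N2 rises to a double bond. The ethynyl group passes from C3 to C7, leaving the imine `[H]/[N:2]=[CH:3]/C` and the ketone `C#[C:9][C:7](C)=O` as two separate molecules. The reacting atoms C3, N2, C7 and C9 form a ring of four atoms at the transition state.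

The forecaster pictured C9 bridging C3 and C7 in a four-centre arrangement. The forecaster reasoned that such an arrangement should suffer from a poor orbital match and should be costly. It reasoned that the triple bond could lend pi density to C9 as it moves, which should ease the migration compared with a saturated alkyl group. The forecaster thought that C7 should be a good acceptor for the incoming carbon, since the nitrogen would be departing with its lone pair becoming the new pi bond of the imine. The forecaster concluded that this relief would only partly offset the cost of the four-centre arrangement. C3-C9 should be stretched past its equilibrium length without being severed, and C7-C9 should be somewhat shorter than it. The forecaster judged that a synchronous four-centre geometry should place the transition state at the centre of the path.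

The height of the climb is the first question. Barriers are counted from the minimum at the reactant end of the path; unless something else is named they are given in electronic energy, in the gas phase, at M06-2X/def2-TZVP//B3LYP-D3(BJ)/def2-SVP. The calculation gives a barrier of 85.6 kcal/mol in electronic energy above the minimum at the reactant end of the path at M06-2X/def2-TZVP//B3LYP-D3(BJ)/def2-SVP in the gas phase. The blind forecast of 62.0 kcal/mol for the barrier in electronic energy above the minimum at the reactant end of the path at M06-2X/def2-TZVP//B3LYP-D3(BJ)/def2-SVP in the gas phase came out 23.6 kcal/mol too low. For the step overall, the energy balance is a reaction energy in electronic energy between the minima at the two ends of the path at M06-2X/def2-TZVP//B3LYP-D3(BJ)/def2-SVP in the gas phase that comes to 30.2 kcal/mol.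

The two carbon-carbon distances around C9 are the next question. For the new bond, the path ends with C7-C9 measuring 1.46 Å at the product end of the path. The optimised geometry on the way there has C7-C9 measuring 2.29 Å at the transition state. The forecast of 2.05 Å for C7-C9 came out 0.24 Å too short. The bond that breaks starts out as C3-C9 measuring 1.47 Å at the reactant end of the path. The same optimised geometry has C3-C9 measuring 2.61 Å at the transition state. The forecast of 2.15 Å for C3-C9 came out 0.46 Å too short. The remaining bond to break shows N2-C7 measuring 1.37 Å at the reactant end of the path, then N2-C7 measuring 1.54 Å at the transition state.

The look of the transition state is the last question. Charges are IAO charges and bond orders are Wiberg bond orders in the IAO basis, at B3LYP-D3(BJ)/def2-SVP. The carbon-carbon pair shows a bond order of 0.30 for C7-C9 at the transition state and a bond order of 0.09 for C3-C9. The carbon-nitrogen pair shows a bond order of 0.81 for N2-C7 and a bond order of 1.59 for C3-N2. C3-C9 has made 91% of its change in bond order, and C7-C9 has made 29% of its change in bond order. N2-C7 has made 33% of its change in bond order. Along the path C7-C9 lags behind C3-C9, and along the path N2-C7 lags behind C3-C9. On average the three forming and breaking bonds stand at 51% of their change in bond order at the transition state, with a synchronicity of 0.60 at the transition state. The bond changes are thus less synchronous than the forecaster expected. The blind forecast that the transition state would be central holds: this is a central transition state.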